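On the left of `Fc1cc(F)cc([C@:9]23O[C@H:6]([CH:2]=[CH:8]2)[C:3](C(F)(F)F)=[C:4]3C(F)(F)F)c1>>Fc1cc(F)cc(-[c:9]2o[cH:6][c:3](C(F)(F)F)[c:4]2C(F)(F)F)c1.[CH:8]#[CH:2]`, C9 carries a difluorophenyl ring and C6 carries one hydrogen, and the oxygen bridge joins these two carbons. C3 and C4 each carry a trifluoromethyl group, while C2 and C8 carry one hydrogen each. C9 is bonded to C4 and to C8, and C6 is bonded to C3 and to C2. Two bonds must break, C9-C8 and C6-C2. The C2-C8 unit then leaves as acetylene. The oxygen stays in the ring with C6, C3, C4 and C9, which ends up as a furan. In that furan C9-C4 and C3-C6 gain double-bond character, and C4-C3 drops to a single bond, while in the departing acetylene C2-C8 rises from a double to a triple bond.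

The step drawn here, read from left to right, is a retro-Diels-Alder loss of an alkyne from a 7-oxanorbornadiene to a furan.

From these structures the forecaster reasoned that the gain of a furan ring would drive the step. It thought the bare departing bridge would give the saddle point no help from substituents. It expected the aryl and trifluoromethyl groups to conjugate with the new ring and so to ease the barrier, though it was mistaken about the trifluoromethyl groups, which are saturated and have no pi bond to conjugate. It judged that this step should need moderate heating. For the overall energy, the forecaster expected a mildly downhill reaction. It argued that the gain of the ring should outweigh the loss of two sigma bonds for two pi bonds. It thought that a furan should be too weakly aromatic to release much energy.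

How high is the saddle point? To answer in numbers, what follows is electronic energy at ωB97M-V/def2-TZVP on geometries from B3LYP-D3(BJ)/def2-SVP in the gas phase wherever nothing else is named, with each barrier counted from the reactant at its lowest located minimum. The calculation finds a barrier of 40.0 kcal/mol in electronic energy above the reactant at its lowest located minimum at ωB97M-V/def2-TZVP//B3LYP-D3(BJ)/def2-SVP in the gas phase for the loss of the alkyne. The blind forecast of 31.0 kcal/mol for the barrier in electronic energy above the reactant at its lowest located minimum at ωB97M-V/def2-TZVP//B3LYP-D3(BJ)/def2-SVP in the gas phase lies 9.0 kcal/mol under the calculated value.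

How much does that figure depend on the method? With the saddle point and the minima on both sides kept as optimised at B3LYP-D3(BJ)/def2-SVP, the barrier in electronic energy above the reactant at its lowest located minimum in the gas phase comes to 34.2 kcal/mol at B3LYP-D3(BJ)/def2-SVP, 37.4 kcal/mol at M06-2X/6-31G(d), 35.6 kcal/mol at M06-2X/def2-TZVP, 41.2 kcal/mol at ωB97X-D/6-311+G(d,p) and 40.0 kcal/mol at ωB97M-V/def2-TZVP. Each method can also be read as a shift from the method that made the geometries. First in the row, set against B3LYP-D3(BJ)/def2-SVP, M06-2X/6-31G(d)//B3LYP-D3(BJ)/def2-SVP raises the barrier, counted from the reactant at its lowest located minimum, by 3.2 kcal/mol, both in electronic energy in the gas phase. Next comes the same functional with its other basis set: set against B3LYP-D3(BJ)/def2-SVP, M06-2X/def2-TZVP//B3LYP-D3(BJ)/def2-SVP raises the barrier, counted from the reactant at its lowest located minimum, by 1.4 kcal/mol, both in electronic energy in the gas phase. The third shift is this one: set against B3LYP-D3(BJ)/def2-SVP, ωB97X-D/6-311+G(d,p)//B3LYP-D3(BJ)/def2-SVP raises the barrier, counted from the reactant at its lowest located minimum, by 7.0 kcal/mol, both in electronic energy in the gas phase.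

Now to where the step leads. The path ends with a 10.8 kcal/mol reaction energy in electronic energy between the minima at the two ends of the path at ωB97M-V/def2-TZVP//B3LYP-D3(BJ)/def2-SVP in the gas phase. The same two ends show a 6.9 kcal/mol reaction energy in electronic energy between the minima at the two ends of the path at B3LYP-D3(BJ)/def2-SVP in the gas phase. The step closes with a 15.1 kcal/mol reaction energy in electronic energy between the separate, relaxed molecules of the two sides at ωB97M-V/def2-TZVP//B3LYP-D3(BJ)/def2-SVP in the gas phase. The blind forecast of -6.0 kcal/mol for the reaction energy in electronic energy between the separate, relaxed molecules of the two sides at ωB97M-V/def2-TZVP//B3LYP-D3(BJ)/def2-SVP in the gas phase lies 21.1 kcal/mol under the calculated value.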